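`O=c1o[cH:8][cH:5][cH:9][c:6]1F.C[Si](C)(C)[C:4]#[CH:1]`

Student: Given only the drawn structures of these two molecules, how high a barrier and what kind of transition state does one arrive at, and what does the calculation say?

The forecaster's first thought was that this should be an addition through a single cyclic transition state. It reasoned that the ring molecule would act as a four-carbon unit and that the alkyne would supply the two-carbon unit. The forecaster judged neither molecule to be strongly activated toward the other. It reasoned that the ring would have to give up its delocalisation and that the linear alkyne would have to bend. The forecaster concluded that both changes would cost energy, so the barrier was expected to lie above that of an activated addition of this type.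

On the geometry, the forecaster thought the silyl group on C4 would get in the way of C8-C4. The fluorine on C6 was expected to be small enough to leave C6-C1 unhampered. It further mistook C6 for the more electrophilic end of the four-carbon unit, which in this ring is C8, and reasoned that C1 should be the more accessible and electron-richer alkyne carbon. The forecaster inferred that C6-C1 would be the shorter contact and that C8-C4 would be the longer one. As the partners seemed unactivated and the barrier high, the forecaster pictured a saddle point that would be central.

Now let us go through the same ground with the structures and then the computed values. To fix the names, partner A is `O=c1o[cH:8][cH:5][cH:9][c:6]1F`, which bears C5, C6, C8 and C9, and partner B is `[CH:1]#[C:4][Si](C)(C)C`, which bears C1 and C4. Written with its labels, the whole step is `O=c1o[cH:8][cH:5][cH:9][c:6]1F.C[Si](C)(C)[C:4]#[CH:1]>>C[Si](C)(C)[C:4]1=[CH:1][C@:6]2(F)C(=O)O[C@H:8]1[CH:5]=[CH:9]2`. Reading the drawing, C6-C1 forms and C8-C4 forms, and nothing is marked as breaking. The triple bond C1-C4 drops to a double bond. Inside the ring, C9-C5 rises to a double bond. The lactone unit stays in place as a bridge across the new ring.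

Start with the geometry of the saddle point, taking the fluorine-bearing end of the ring. The optimised structure has a C6-C1 distance of 2.15 Å at the transition state. The forecast of 2.15 Å for C6-C1 is exactly the calculated value and counts as a hit. At the other end, next to the ring oxygen, the calculation finds a C8-C4 distance of 2.25 Å. For this second contact, the forecast of 2.40 Å for C8-C4 is 0.15 Å longer than the calculated value and counts as a hit.

The next question is how the two contacts behave along the path. Here along the path C6-C1 and C8-C4 change together, and along the path the bonds change in one stage. The motion across the saddle point has a single imaginary frequency of 477i cm-1.

To ask how far the bonding has come, we need a convention: the bond orders are of Wiberg's kind, in the IAO basis and the charges are IAO charges, at B3LYP-D3(BJ)/def2-SVP. By that measure, C6-C1 has made 36% of its change in bond order at the transition state, and C8-C4 has made 35% of its change in bond order. The alkyne itself keeps a C1-C4 bond order of 2.45. Regarding the place of the saddle point along the way from reactants to product, the blind forecast that the transition state would be central does not hold: the transition state is early.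

Only now do we turn to energies, and again a convention comes in: energies are given in electronic energy at ωB97M-V/def2-TZVP//B3LYP-D3(BJ)/def2-SVP in the gas phase, unless something else is named, and a barrier is counted from the separated molecules. It helps to split the climb into what each partner pays and what the pair gets back. In that analysis, the 20.5 kcal/mol of electronic energy to distort partner A, the 10.6 kcal/mol of electronic energy to distort partner B and the electronic interaction energy of -16.2 kcal/mol between them add up to the barrier of 14.9 kcal/mol in electronic energy above the separated molecules at B3LYP-D3(BJ)/def2-SVP in the gas phase. Between the two costs, the electronic distortion energy of partner A at B3LYP-D3(BJ)/def2-SVP in the gas phase, 20.5 kcal/mol, is larger than that of partner B, 10.6 kcal/mol. Across the whole step the calculation gives a reaction energy of -34.5 kcal/mol in electronic energy between the separate, relaxed molecules of the two sides at ωB97M-V/def2-TZVP//B3LYP-D3(BJ)/def2-SVP in the gas phase. The climb itself comes out as a barrier of 19.5 kcal/mol in electronic energy above the separated molecules at ωB97M-V/def2-TZVP//B3LYP-D3(BJ)/def2-SVP in the gas phase. On the height of the climb, the blind forecast of 27.0 kcal/mol for the barrier in electronic energy above the separated molecules at ωB97M-V/def2-TZVP//B3LYP-D3(BJ)/def2-SVP in the gas phase lies 7.5 kcal/mol over the calculated value.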